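Bonds to make and break, on `C[C:3](=O)[N:4](C)/[C:8](C)=[N:2]/c1ccncc1>>C[C:3](=O)[N:2](c1ccncc1)/[C:8](C)=[N:4]/C`: C3-N2 has to form, C3-N4 has to break.

As drawn, from left to right, this step is a 1,3-shift of an acyl group between the two nitrogens of an amidine.

Start with the reactant, a neutral open-chain amidine with an acetyl group on one of its nitrogens. C8 is the amidine carbon: it carries a methyl group, a single bond to N4 and a double bond to N2. N4 has three carbon neighbours: its own methyl group, C8 and the acetyl carbon C3. N2 has two neighbours: C8 and a pyridine ring, joined through the ring carbon para to the ring nitrogen. C3 is the carbonyl carbon and keeps its oxygen and its methyl group throughout, so the whole acetyl group is what travels. Note for later: in the reactant C3 stands three bonds from N2, along the chain through N4 and C8.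

As C3 changes nitrogen, the amidine has to reorganise too. In the same step N4-C8 rises to a double bond and C8-N2 drops to a single bond. The methyl groups on C8 and N4 stay on their atoms, no hydrogen changes place, and no bond of the pyridine ring changes. The ring nitrogen is a spectator here, and it keeps the bonds it has.

New in the product: C3-N2, so that N2 now bears the acetyl group, the pyridine ring and C8, while N4 now bears its methyl group and a double bond to C8. Reactant and product are isomers, both neutral.

Electronic energies in the gas phase, barriers from the reactant at its lowest located minimum; both levels on geometries from B3LYP-D3(BJ)/def2-SVP.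

The barrier of this step: 30.6 kcal/mol at B3LYP/def2-SVP; 30.4 kcal/mol at B3LYP-D3(BJ)/def2-SVP; the move, -0.2 kcal/mol.

The class's own record, 49 steps computed alike: a median move of +0.1 kcal/mol, eight of ten from -0.8 kcal/mol to +0.8 kcal/mol: this step lies inside that span.

A small median move, +0.1 kcal/mol: what counts on a next step of this class computed alike is the allowance, 0.9 kcal/mol around the barrier at B3LYP/def2-SVP with the median added: it held in eight of ten or more of these steps.

For this step the sum is 30.7 kcal/mol and the barrier at B3LYP-D3(BJ)/def2-SVP 30.4 kcal/mol: 0.3 kcal/mol apart, within the allowance; taken as it is, the barrier at B3LYP/def2-SVP misses that at B3LYP-D3(BJ)/def2-SVP by 0.2 kcal/mol; this step is one of the 49 steps counted.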